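How high is the barrier of this step, and what exactly does each number quoted for it count? Two bonds change in `c1c(OCC)c(NC(CNC[N:1]2CCN(CC2)C(=O)OC(C)(C)C)=O)c2nc(sc2c1)S(=O)(C)=O.[CH3:4][Cl:7]>>C1C[N+:1](CNCC(Nc2c(OCC)ccc3c2nc(S(C)(=O)=O)s3)=O)(CCN1C(OC(C)(C)C)=O)[CH3:4].[Cl-:7]`: N1-C4 forms and C4-Cl7 breaks. The change drawn is a displacement of halide from an alkyl halide by a tertiary amine. In the reactants N1 is a ring nitrogen with three carbon neighbours, and C4 is the methyl carbon bonded to Cl7. In the products N1 has four carbon neighbours and a formal positive charge, and Cl7 is a chloride ion. How high does the saddle point lie, what becomes of that height in another kind of energy, and from what is it counted?

Behind both energies and geometries stands a neural network potential, OrbMol v2. Note that barriers start from the separate molecules, as gas-phase electronic energy, where nothing else is named. This step has a barrier of 27.3 kcal/mol above the separate molecules, in electronic energy. The barrier belongs to a single initial conformer.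

Now the kind of energy. The treatment of low modes after Grimme gives each vibration an entropy between that of a harmonic oscillator and that of a free rotor, closer to the rotor the softer the vibration, and it leaves zero-point energy and enthalpy harmonic. With free energy in place, the saddle point shows a barrier of 39.7 kcal/mol above the isolated molecules, in free energy (Grimme's treatment of low modes, 1 atm and 298 K). In free energy, the barrier from the separated molecules lies 12.4 kcal/mol above its value in electronic energy.

Where does the count begin: with the two partners apart, or with the minimum that they form as a pair? The second choice gives a barrier of 30.0 kcal/mol above the partners' complex, in electronic energy. Counting from the two partners' complex instead of the separated molecules puts 2.7 kcal/mol on the electronic barrier. In free energy the same choice gives a barrier of 32.4 kcal/mol above the complex of both partners, in free energy. The potential was trained to match ωB97M-V with def2-TZVPD.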